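I look at the drawing: `N(C(c1cccn[c:2]1[O-:5])=O)c1c(C(N)=O)c2CC(C)(C)OC(C)(C)c2s1.C[CH2:1][Br:6]>>[c:2]1([O:5][CH2:1]C)c(C(=O)Nc2c(c3CC(C)(OC(c3s2)(C)C)C)C(=O)N)cccn1.[Br-:6]`. The forecaster thought that O5 would be a poor nucleophile for an oxygen anion. As drawn, the step is a halide displacement at carbon by an aryloxide.

I read the structures next. O5 carries the negative charge and is bonded to C2 of the pyridine ring. C2 is also bonded to the ring nitrogen. The ring carbon next to C2 bears the amide carbonyl. That amide links the pyridine ring to a thiophene, which is fused to a six-membered ring holding an oxygen. C1 is the methylene carbon of the bromoethane and carries Br6. O5-C1 forms. C1-Br6 breaks. I commit to those two bonds and move on.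

The forecaster reasoned that the charge on O5 would spread into the pyridine ring and its nitrogen. It reasoned that the charge would also reach the adjacent carbonyl group. The forecaster assumed that the amide hydrogen next to O5 would stabilize the anion as well. The forecaster argued that the thiophene framework would add to that stabilization. It concluded that O5 would be less basic than a simple phenoxide. The forecaster judged that the methyl group on C1 would add a penalty. Bromide should be a good leaving group. The forecaster expected the step to release energy in moderate measure. The forecaster inferred a barrier from these points.

Then the geometry. The forecaster reasoned that a weak oxygen nucleophile should give a central transition state. The forecaster pictured C1-Br6 stretched past its normal length. The forecaster expected O5-C1 to stand clearly beyond its final length.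

I turn to the calculation now. The structures and energies were obtained with a neural network potential named OrbMol v2. Energies are gas-phase electronic energy, counted from the partners' complex, if nothing else is said.

The height comes first. The computation finds a barrier of 19.6 kcal/mol. The blind guess of 18.0 kcal/mol for the barrier proved 1.6 kcal/mol too low. The barrier belongs to a single starting conformer.

Next I want the charge and the bonds. The charges and the Wiberg bond orders stem from GFN2-xTB. The substrate has given up charge at the transition state. The bromoethane has taken up charge at the transition state. The saddle point carries a bond order of 0.32 for O5-C1 at the transition state, a bond order of 0.49 for C1-Br6 and a bond order of 1.36 for C2-O5.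

Now the lengths, bromide side to begin with. I note C1-Br6 at 1.99 Å at the reactant end of the path. Then comes C1-Br6 measuring 2.52 Å in the transition structure. The guess of 2.37 Å for C1-Br6 lay 0.15 Å too short.

One bond remains. On the oxygen side I note an O5-C1 separation of 1.46 Å at the path's product end. Against that stands O5-C1 measuring 2.00 Å at the saddle. The forecast of 2.00 Å for O5-C1 was right to the printed digit. The potential approximates ωB97M-V with def2-TZVPD.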